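Bonds to make and break in `COc1ccc([C:9]2=[CH:3][C@@H:5](C)[C:8](=[O:6])[CH2:4]2)cc1>>COc1ccc([C:9](/[CH:3]=[CH:5]\C)=[CH2:4])cc1.[C-:8]#[O+:6]`: C5-C8 and C4-C8 break, and no new pair of atoms gets joined. The step drawn here, read from left to right, is a cheletropic loss of carbon monoxide from a cyclic ketone to a diene. The ketone is a five-membered carbon ring, running C9, C3, C5, C8, C4 and back to C9. C8 is the carbonyl carbon, with O6 as its oxygen and no hydrogen of its own. On one side of C8 stands C5, which carries a methyl group and one hydrogen and is the stereocentre of the ketone as drawn. On the other side stands C4, a methylene carbon with two hydrogens. C9 carries a para-methoxyphenyl group, and C3 carries one hydrogen; C3-C9 is the double bond of the ring. The two bonds that break are the two that tie C8 to the ring. On the product side, C8 and O6 make up carbon monoxide: C8-O6, a double bond in the ketone, is drawn there as a triple bond, with a formal minus charge on C8 and a formal plus charge on O6. The remaining four carbons make up the open-chain diene. C3-C9 drops to a single bond, while C3-C5 and C9-C4 each rise to a double bond. C4 is now the terminal methylene of the diene, and C5 is a stereocentre no longer. Across C3-C5, the drawn geometry puts C9 and the methyl group cis. Barriers are heights above the reactant at its lowest located minimum; no structure was relaxed in a solvent model: each such model acts on the gas-phase geometries as they are; one level serves throughout, B3LYP-D3(BJ)/def2-SVP, and the energies are electronic. For this step a barrier of 58.1 kcal/mol in the gas phase stands beside one of 60.3 kcal/mol in a conductor-like polarizable continuum model of acetonitrile: a change of +2.2 kcal/mol. In the class as counted, 453 steps, the same change of medium shifts the barrier by +1.9 kcal/mol in the median, and by +1.0 kcal/mol to +2.4 kcal/mol in eight of ten; this step, itself counted, lies within that span. As for a further step of this class, its barrier in the gas phase plus 1.9 kcal/mol stands for the one in the conductor-like model of acetonitrile; the margin that goes with the estimate is 0.9 kcal/mol, the span's greatest distance from the median; no error of a continuum model is in that margin, only the spread of the shift. With this step's own numbers the rule reads 58.1 kcal/mol plus 1.9 kcal/mol, or 60.0 kcal/mol; the calculation in the conductor-like model of acetonitrile gives 60.3 kcal/mol, so that 0.3 kcal/mol lies between the two, inside the margin; without the 1.9 kcal/mol of the rule the gap is 2.2 kcal/mol.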